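What can be read off the drawing alone? The reactant `COC(=O)O[C@H:6]1[CH:4]=[CH:2][CH:5]=[CH:7]1` is a five-membered carbon ring. C6 carries the hydrogen H6 and the oxygen of a methyl carbonate group. The other four ring carbons, C4, C2, C5 and C7, make up a diene, and C6 is joined to both of its ends, C4 and C7. In the product `COC(=O)O[C:6]1=[CH:4][CH:2]=[CH:5][CH2:7]1` the hydrogen sits on C7, and the carbonate oxygen now stands on a carbon of the diene. So H6-C6 breaks and H6-C7 forms. Around the ring, C6-C4 rises to a double bond and C2-C5 rises to a double bond. C4-C2 drops to a single bond, and C5-C7 drops to a single bond.

What would one expect without any calculation? The forecaster pictured the hydrogen bridging C6 and C7 at the top of the path, partly bonded to both. It reasoned that a hydrogen handed from one carbon to its neighbour should give up the old bond as it takes on the new one, so neither change should run ahead of the other. The forecaster inferred that the path would pass through one smooth stage with one transition state. It thought that the two carbons were close in character, so the transition state should lie near the middle. The forecaster judged the barrier of such a ring shift to be moderate, and it expected the oxygen on the developing diene to take something off it.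

None of this can be tested until the terms are fixed. For the bonds, charges are IAO charges and bond orders are Wiberg bond orders in the IAO basis. For the energies, unless something else is named, an energy here is an electronic energy at B3LYP-D3(BJ)/def2-SVP in the gas phase, and a barrier is counted from the minimum at the reactant end of the path.

Where does the hydrogen stand near the reactant end, and what does that place cost? In the calculation, at 7% of the stretch of the path in which the bonds change the electronic energy at B3LYP-D3(BJ)/def2-SVP in the gas phase is 9.5 kcal/mol above the minimum at the reactant end of the path, with H6-C7 at 1.86 Å (bond order 0.04), H6-C6 at 1.12 Å (0.81).

The next thing to know is where the top of the path lies. By the computed path, the transition state comes at 51% of the stretch of the path in which the bonds change. The blind forecast that the transition state would be central holds: judged by how far the bond changes have come, the transition state is central.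

How high is that top? The saddle point stands for a barrier of 25.8 kcal/mol in electronic energy above the minimum at the reactant end of the path at B3LYP-D3(BJ)/def2-SVP in the gas phase. A sceptic asks for a second opinion on the same geometry, and a single-point energy yields a barrier of 27.4 kcal/mol in electronic energy above the minimum at the reactant end of the path at ωB97M-V/def2-TZVP//B3LYP-D3(BJ)/def2-SVP in the gas phase. On the height, the blind forecast of 24.0 kcal/mol for the barrier in electronic energy above the minimum at the reactant end of the path at B3LYP-D3(BJ)/def2-SVP in the gas phase came out 1.8 kcal/mol too low, which counts as a hit.

Beyond the top the question is where H6 stands between its two carbons. On the product side, at 74% of the stretch of the path in which the bonds change the electronic energy at B3LYP-D3(BJ)/def2-SVP in the gas phase is 16.7 kcal/mol above the minimum at the reactant end of the path, with H6-C7 at 1.17 Å (bond order 0.71), H6-C6 at 1.58 Å (0.14).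

Two questions remain, and each needs its own evidence. How are the two bonds to hydrogen timed? For the old bond, H6-C6 reaches half of its change at 50% of the stretch of the path in which the bonds change. For the new bond, H6-C7 reaches half of its change at 54% of that stretch. Now the sequence: the blind forecast that the two bonds would change together along the path is left without a verdict here. As to the shape of the path, the forecast that the path would run in one stage holds: the path has a single stage.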